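`CC(C)/[CH:1]=[N+:2](/C)[CH2-:6].C[C:8]#[C:7]Br`

The forecaster pictured the bare methylene carbon C6 as the negative end of the molecule on the left. The reaction as drawn is `CC(C)/[CH:1]=[N+:2](/C)[CH2-:6].C[C:8]#[C:7]Br>>CC(C)[C@H:1]1[N:2](C)[CH2:6][C:7](Br)=[C:8]1C`.

As drawn, from left to right, this step is a 1,3-dipolar cycloaddition of an azomethine ylide to an alkyne.

Partner A is `[CH2-:6]/[N+:2](C)=[CH:1]\C(C)C`, which bears C1, N2 and C6, and partner B is `C[C:8]#[C:7]Br`, which bears C7 and C8.

What can be read off the drawing? In partner A, C1 carries the isopropyl group and is joined to N2 by a double bond. N2 carries a methyl group and a formal positive charge, and C6 is a methylene carbon with a formal negative charge. In partner B, C7 carries the bromine and C8 carries a methyl group. Two bonds form, C1-C8 and C6-C7, so a five-membered ring closes through C1, N2, C6, C7 and C8. In the product, C7 and C8 stand joined by a double bond, and the C1-N2 double bond has become a single bond.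

What might one guess from this alone? The forecaster pictured the ylide as an electron-rich donor to the alkyne. The bromine should make C7 the more electrophilic end of the triple bond. The carbanion-like C6 should therefore be drawn to C7. The forecaster expected C6-C7 to be clearly the shorter of the two forming distances at the transition state, with C1-C8 still long. The forecaster expected an early transition state, since it judged the ylide unstabilized and the step strongly exothermic. The forecaster reasoned that the barrier should lie above that of a strongly activated alkyne, and that it should stay below that of a neutral diene cycloaddition.

How far apart are the reacting carbons at the saddle point? The optimised structure has a C1-C8 distance of 2.73 Å at the transition state. The forecast of 2.50 Å for C1-C8 is 0.23 Å shorter than the calculated value. The same structure has a C6-C7 distance of 2.51 Å. The forecast of 2.25 Å for C6-C7 is 0.26 Å shorter than the calculated value. Set side by side, C6-C7 at the transition state, 2.51 Å, is shorter than C1-C8, 2.73 Å. The closed ring of the product has a C1-C8 distance of 1.53 Å at the product end of the path and a C6-C7 distance of 1.50 Å.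

The next question concerns the look of the transition state. The bond orders are of Wiberg's kind, in the IAO basis and the charges are IAO charges, at B3LYP-D3(BJ)/def2-SVP. For the new bonds, the calculation has C1-C8 with a bond order of 0.14 at the transition state and C6-C7 with a bond order of 0.18. C1-C8 stands at 14% of its change in bond order, and C6-C7 stands at 18% of its change in bond order. On average the two forming bonds stand at 16% of their change in bond order. The pair comes with a synchronicity of 0.87 at the transition state. At the transition state, C6-C7 and C1-C8 are about equally far along. Within the ylide stand C1-N2 with a bond order of 1.36 at the transition state and C6-N2 with a bond order of 1.34, and the alkyne has C8-C7 with a bond order of 2.60. The blind forecast that the transition state would be early holds: the saddle point is early. The path has a single stage.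

What do the two partners offer each other in their orbitals? Partner A has the HOMO of partner A at -4.1 eV at B3LYP-D3(BJ)/def2-SVP and the LUMO of partner A at 0.1 eV at B3LYP-D3(BJ)/def2-SVP. Partner B has the HOMO of partner B at -6.9 eV at B3LYP-D3(BJ)/def2-SVP and the LUMO of partner B at 0.3 eV at B3LYP-D3(BJ)/def2-SVP. Across the pair, the gap from the HOMO of partner B to the LUMO of partner A at B3LYP-D3(BJ)/def2-SVP, 7.0 eV, is larger than the gap from the HOMO of partner A to the LUMO of partner B at B3LYP-D3(BJ)/def2-SVP, 4.4 eV.

How high is the climb, and what does it cost each partner? Unless something else is named, an energy here is an electronic energy at PBE0-D3(BJ)/def2-TZVP on geometries from B3LYP-D3(BJ)/def2-SVP in the gas phase and a barrier is counted from the separated molecules. Reaching the saddle point takes 3.5 kcal/mol of electronic energy to distort partner A into its transition-state shape at B3LYP-D3(BJ)/def2-SVP in the gas phase. For the other molecule the calculation has 8.4 kcal/mol of electronic energy to distort partner B into its transition-state shape at B3LYP-D3(BJ)/def2-SVP in the gas phase. Against these costs stands an electronic interaction energy of -13.2 kcal/mol between the two distorted partners at the transition state at B3LYP-D3(BJ)/def2-SVP in the gas phase.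

Between the two sides of the drawing lies a -94.5 kcal/mol reaction energy in electronic energy between the separate, relaxed molecules of the two sides at PBE0-D3(BJ)/def2-TZVP//B3LYP-D3(BJ)/def2-SVP in the gas phase. For the climb itself, the calculation has a barrier of 4.5 kcal/mol in electronic energy above the complex of the two partners at PBE0-D3(BJ)/def2-TZVP//B3LYP-D3(BJ)/def2-SVP in the gas phase. The step also comes with a barrier of 0.8 kcal/mol in electronic energy above the separated molecules at PBE0-D3(BJ)/def2-TZVP//B3LYP-D3(BJ)/def2-SVP in the gas phase. The blind forecast of 11.0 kcal/mol for the barrier in electronic energy above the separated molecules at PBE0-D3(BJ)/def2-TZVP//B3LYP-D3(BJ)/def2-SVP in the gas phase lies 10.2 kcal/mol over the calculated value.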